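`CC(C)O[C:10]1=[C:7](Cl)[C:2](=[O:8])[C:6](=[O:1])[O:4]1>>CC(C)O[C:10]([C:7](Cl)=[C:2]=[O:8])=[O:4].[C-:6]#[O+:1]`

`CC(C)[C:10]1=[C:7](Cl)[C:2](=[O:8])[C:6](=[O:1])[O:4]1>>CC(C)[C:10]([C:7](Cl)=[C:2]=[O:8])=[O:4].[C-:6]#[O+:1]`

The two reactions shown share their class: either one, taken from left to right as drawn, is a loss of carbon monoxide from a furan-2,3-dione to an alpha-oxoketene.

The single change between the two structures is the group on C10: the isopropoxy member carries an isopropoxy group there, joined through its oxygen atom, and the isopropyl member an isopropyl group, joined through a carbon atom. The left-hand side of each reaction holds one molecule, built around a five-membered ring. The right-hand side holds two molecules: an open-chain alpha-oxoketene that carries the group, and carbon monoxide. The bond changes are the same in both reactions. O4-C6 breaks and C6-C2 breaks, so the ring is gone on the right-hand side, and C6 and O1 stand alone as carbon monoxide. C6-O1 is drawn as a double bond on the left-hand side and as a triple bond on the right-hand side. C2-C7 rises to a double bond, which completes the ketene unit. O4-C10 rises to a double bond, and C7-C10 drops to a single bond. On each side, the group sits on C10, an atom whose bonds change. O4, the neighbour of C10, is an end of the broken O4-C6.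

The level B3LYP-D3(BJ)/def2-SVP and electronic energy are common to the four reaction energies; structures are not part of the comparison: reactants and products are the gas-phase ones in both media; lower means more negative or less positive, and a lower member is named only where the two differ by more than 1.0 kcal/mol; for both members the reaction energy is taken between the separate, relaxed molecules of the two sides, right-hand side less left-hand side.

The isopropoxy member has a reaction energy of 13.8 kcal/mol in the gas phase, the isopropyl member one of 25.3 kcal/mol; the difference comes to 11.5 kcal/mol, and the lower value belongs to the isopropoxy member.

The reaction energies in a conductor-like polarizable continuum model of acetonitrile are 17.2 kcal/mol (the isopropoxy member) and 27.6 kcal/mol (the isopropyl member); the two differ by 10.4 kcal/mol, with the isopropoxy member the lower.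

The isopropyl member's reaction energy less the isopropoxy member's equals the energy of an exchange on paper, in which the isopropyl member's reaction runs forwards and the isopropoxy member's backwards.

From the gas phase to the conductor-like model of acetonitrile, +3.4 kcal/mol is the shift of the isopropoxy member's reaction energy and +2.3 kcal/mol that of the isopropyl member's: the difference goes from +11.5 kcal/mol to +10.4 kcal/mol, a change of 1.1 kcal/mol.

In this class, where 341 pairs of 235 reactions are counted, 0.4 kcal/mol is the median size of a difference's change, 1.7 kcal/mol that of a reaction energy's shift; in eight pairs out of ten the change is 1.0 kcal/mol or less; of 196 pairs with a lower member in the gas phase, that member is still the lower in the conductor-like model of acetonitrile in 185, the other one in 1, and the call is too close in 10; this pair is part of that count.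

Looking ahead to the next pair of this class, carry the difference in the gas phase over unchanged; eight times out of ten the difference in the conductor-like model of acetonitrile lies within 1.0 kcal/mol of that; the ranking is kept in 185 of 196 ranked pairs; single reaction energies are shifted at least twice as much, 1.7 kcal/mol against 0.4 kcal/mol in the median; the accuracy of the continuum model is not what these counts test.

The rule, applied to this pair, misses by 1.1 kcal/mol, outside the 1.0 kcal/mol allowed; the isopropoxy member stays the lower member, in the gas phase and in the conductor-like model of acetonitrile.

How often such an estimate holds was counted on some computed cases of the class; for further cases it may hold less often.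

B3LYP-D3(BJ)/def2-SVP puts the gas-phase reaction energies too high: on the same geometries ωB97M-V/def2-TZVP gives +6.1 kcal/mol for the isopropoxy member and +19.0 kcal/mol for the isopropyl member.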